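`CO[C@@H:1]1[C:4](=O)[CH:2]=[C:9]1C1CC1`

C4-C1 breaks, C4-C2 rises to a double bond, C9-C1 rises to a double bond and C2-C9 drops to a single bond. No pair of atoms that starts unbonded ends up bonded, so the job here is one broken ring bond and a shift of the double bonds around it.

The starting material is `CO[C@@H:1]1[C:4](=O)[CH:2]=[C:9]1C1CC1`, a ketone built on a four-membered carbon ring that also holds one carbon-carbon double bond. Walk around the ring from the stereocentre. C1 carries a methoxy group and a hydrogen and is bonded to the carbonyl carbon C4. C4 is bonded to C2, which carries a hydrogen. C2 is double-bonded to C9, and C9 carries a cyclopropyl group and is bonded back to C1. All four ring atoms take part in the change, so each group on the ring sits directly on a reacting atom.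

The product is `CO/[CH:1]=[C:9](\[CH:2]=[C:4]=O)C1CC1`, an open chain. The four former ring carbons now run in a row from C1 through C9 and C2 to C4, with the carbonyl oxygen at the end of the row. The methoxy group stays on C1, which keeps its hydrogen and is now an alkene carbon, so the stereocentre is gone. The cyclopropyl group stays on C9, at the other end of that alkene, and its own three-membered ring is untouched. C2 keeps its hydrogen and C4 keeps its oxygen, and these two atoms make up the ketene group at the end of the chain. As drawn, the methoxy group and C2 stand on the same side of the double bond between C1 and C9, and the cyclopropyl group stands on the opposite side from the methoxy group.

As drawn, this reaction is an electrocyclic ring opening of a cyclobutenone to a vinylketene; a card of that class is counted over 35 such reactions that we have computed ourselves, each with a path that joins its two ends; all of them are computed here along the path that forms the new stereogenic double bond in the (Z) form, start from a cyclobutenone with a group at position 4, and have an alkyl group as their varied group. Energies are electronic energies at ωB97M-V/def2-TZVP//B3LYP-D3(BJ)/def2-SVP in the gas phase; a barrier counts from the minimum at the reactant end of the path. From 25.5 kcal/mol to 37.3 kcal/mol run the middle eight tenths of the card's barriers; the median of all is 31.8 kcal/mol. Tried on its own members, each left out in turn, the median of the others misses the calculated barrier by 3.9 kcal/mol on the mean; 34% of these estimates lie within two kcal/mol. For this reaction the estimate, the median of the other members, is 31.6 kcal/mol. Calculated, the barrier is 35.0 kcal/mol. Among the card's barriers this one lies inside the span that holds eight of ten. The estimate missed by 3.4 kcal/mol, too low; that is about as large as the card's mean error of 3.9 kcal/mol. At the saddle point, C4-C1 measures 2.10 Å to 2.17 Å in eight of ten of the card's reactions, 2.12 Å by the card's estimate and 2.10 Å in the calculation. By how far its bonds have changed, this is a central transition state.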